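In `CCC[c:2]1[n:5][n:8][cH:9][n:6][n:4]1.C[C:7]#[CH:3]>>CCC[C@:2]12[N:5]=[N:8][C@H:9]([N:6]=[N:4]1)[CH:3]=[C:7]2C`, a propyl group sits on C2 of the six-membered azine ring and a hydrogen on C9, while the alkyne carries a methyl group on C7 and a hydrogen on C3. The step drawn here, read from left to right, is a Diels-Alder reaction of an azine with an alkyne. The azine `CCC[c:2]1[n:5][n:8][cH:9][n:6][n:4]1` has four ring nitrogens, drawn as two adjacent pairs: N4 and N5 flank C2, and N6 and N8 flank C9. The alkyne `[CH:3]#[C:7]C` is terminal, with C3 as its unsubstituted end and C7 as its internal carbon. Two bonds form: C2-C7 joins the propyl-bearing ring carbon to the methyl-bearing alkyne carbon, and C9-C3 joins the two carbons that carry hydrogen. The triple bond C7-C3 becomes a double bond. N4-N6 and N5-N8 each rise to a double bond, and C2-N4, C2-N5, N6-C9 and N8-C9 each drop to a single bond. In the product `CCC[C@:2]12[N:4]=[N:6][C@H:9]([CH:3]=[C:7]1C)[N:8]=[N:5]2`, C2 and C9 are bridgeheads linked by three two-atom bridges: N4-N6, N5-N8 and C7-C3. Every barrier here is an electronic energy at B3LYP-D3(BJ)/def2-SVP; a solvent model enters by single points alone, on the geometries optimised in the gas phase; a barrier is counted from the separated molecules. From a conductor-like polarizable continuum model of acetonitrile to the SMD (solvation model based on density) continuum model of acetonitrile this step's barrier goes from 14.4 kcal/mol to 16.2 kcal/mol; the shift with the change of model is +1.8 kcal/mol. Across the 182 steps counted in this class, the shifts centre on a median of +1.8 kcal/mol, with eight of ten inside +1.3 kcal/mol to +2.3 kcal/mol; this step is one of the counted; it lies within that span. As for a further step of this class, the estimate of the barrier in the SMD model of acetonitrile is the value in the conductor-like model of acetonitrile plus 1.8 kcal/mol, the margin being 0.5 kcal/mol, the farthest that the span runs from its median; that margin is on the change of model alone. Put to this step, the rule gives 14.4 kcal/mol plus 1.8 kcal/mol, or 16.2 kcal/mol: to the tenth the barrier computed in the SMD model of acetonitrile; without the 1.8 kcal/mol of the rule the gap is 1.8 kcal/mol.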